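`COC(=O)[C:9]1=[CH:3][C@@H:5]2C[C@H](NC(C)=O)[C@H:6]1[O:8][C:2]2=O`

As drawn, C6 carries O8 and stands between C9, which bears the ester group, and the carbon with the acetamido group, while C5 carries the carbonyl carbon C2 and stands between C3 and a methylene carbon: `COC(=O)[C:9]1=[CH:3][C@@H:5]2C[C@H](NC(C)=O)[C@H:6]1[O:8][C:2]2=O>>COC(=O)[C:9]1=[CH:6][C@@H](NC(C)=O)C[CH:5]=[CH:3]1.O=[C:2]=[O:8]`. The step drawn here, read from left to right, is a retro-Diels-Alder loss of carbon dioxide from the bicyclic adduct of a 2-pyrone and an alkene. The reactant `COC(=O)[C:9]1=[CH:3][C@@H:5]2C[C@H](NC(C)=O)[C@H:6]1[O:8][C:2]2=O` is bicyclic, with C5 and C6 as its bridgeheads. Three two-atom bridges link them: C3 and C9, joined by a double bond; the methylene carbon and the carbon with the acetamido group; and C2 and O8, with a carbonyl oxygen on C2. Each of C3, C5 and C6 bears one hydrogen, and C9 bears none. Two bonds break: C5-C2 is lost, and C6-O8 is lost. C2 and O8 leave as `O=[C:2]=[O:8]`, in which O8-C2 rises to a double bond. In the other product, `COC(=O)[C:9]1=[CH:6][C@@H](NC(C)=O)C[CH:5]=[CH:3]1`, C5-C3 rises to a double bond, C9-C6 rises to a double bond, and C3-C9 drops to a single bond. The new six-membered carbocycle has its two double bonds linked through C3-C9, and the ester group stands on C9 at that link. A solvent model enters by single points alone, on the geometries optimised in the gas phase; every barrier here is an electronic energy at B3LYP-D3(BJ)/def2-SVP; as its zero a barrier has the reactant at its lowest located minimum. From a conductor-like polarizable continuum model of acetonitrile to the SMD (solvation model based on density) continuum model of acetonitrile this step's barrier goes from 30.8 kcal/mol to 30.9 kcal/mol, and the shift is +0.1 kcal/mol. In the class as counted, 400 steps, the shift of the barrier has +0.3 kcal/mol as its median and +0.1 kcal/mol to +0.4 kcal/mol as the span of eight in ten; this step is one of the counted; it lies at the lower edge of that span. Should a further step of the class come up, the estimate of the barrier in the SMD model of acetonitrile is the value in the conductor-like model of acetonitrile plus 0.3 kcal/mol; that estimate has a margin of 0.2 kcal/mol (so far does the span reach from its median); the margin tells how well the one model's barrier can stand in for the other's, nothing on either model's accuracy; the margin of this class is larger than half of its median shift (0.2 kcal/mol against 0.3 kcal/mol): in eight of ten counted steps the barrier shifts the same way, by +0.1 kcal/mol at one end and +0.4 kcal/mol at the other. Taking this step as the case, 30.8 kcal/mol plus 0.3 kcal/mol is 31.1 kcal/mol; computed in the SMD model of acetonitrile, the barrier is 30.9 kcal/mol, a distance of 0.2 kcal/mol, inside the margin; without the 0.3 kcal/mol of the rule the gap is 0.1 kcal/mol, the smaller of the two: here the 0.3 kcal/mol takes the estimate further off. On the same geometries the more reliable ωB97M-V/def2-TZVP puts this step's gas-phase barrier 7.1 kcal/mol higher than B3LYP-D3(BJ)/def2-SVP does.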